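In `COc1cccc([C@@H:1]2[CH:8]=[CH:9][CH2:7][S@@:3](=O)[O:6]2)c1>>COc1cccc(/[CH:1]=[CH:8]/[CH:9]=[CH2:7])c1.O=[S:3]=[O:6]`, the reacting carbon C1 carries a hydrogen and an aryl ring whose methoxy group stands meta to C1. The step drawn here, read from left to right, is a retro-hetero-Diels-Alder loss of sulfur dioxide from a sultine to a diene. The sultine on the left is a six-membered ring of C1, C8, C9, C7, S3 and O6. Within it, C1 is joined to O6 and to C8, while C8 and C9 each carry one hydrogen and share the only carbon-carbon double bond of the ring. C7 is a methylene group between C9 and S3. Besides C7 and O6, S3 carries a further oxygen outside the ring, joined by a double bond. C1 and S3 are both drawn as stereocentres. The right side holds two separate molecules: an open-chain diene with the aryl ring on C1 and the methylene group C7 at the far end of the chain, and sulfur dioxide, made up of S3, O6 and the oxygen from outside the ring. Two bonds of the ring break, C7-S3 and C1-O6, and no two atoms that were apart in the sultine become bonded. C8-C1 rises to a double bond, as do C7-C9 and O6-S3, and C9-C8 drops to a single bond. The diene has no stereocentre, and its C1 and C8 are joined by a double bond drawn trans, with the aryl ring and C9 on opposite sides. The geometries come from B3LYP-D3(BJ)/def2-SVP and stay the same at both levels; the energies are electronic, in the gas phase; reaction energies are differences between the separate, relaxed molecules of the two sides. This step's reaction energy is 9.8 kcal/mol at B3LYP-D3(BJ)/def2-SVP and -0.4 kcal/mol at B3LYP-D3(BJ)/def2-TZVP, a shift of -10.2 kcal/mol; so the reaction energy changes sign with the level. Among the 326 steps counted for this class, the median shift is -10.8 kcal/mol, with eight of ten between -11.6 kcal/mol and -10.1 kcal/mol; this step is among those counted and lies inside that span. For a further step in this class, the estimate of the reaction energy at B3LYP-D3(BJ)/def2-TZVP is the value at B3LYP-D3(BJ)/def2-SVP less 10.8 kcal/mol, usually to within 0.8 kcal/mol, as far as that span reaches from the median; the margin is on the shift between the two levels alone, not on how accurate either level is. For this step the rule yields 9.8 kcal/mol less 10.8 kcal/mol, that is -1.0 kcal/mol, where B3LYP-D3(BJ)/def2-TZVP gives -0.4 kcal/mol; 0.6 kcal/mol apart, inside the margin.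

How often such an estimate holds was counted on some computed cases of the class; for further cases it may hold less often.

On the same geometries ωB97M-V/def2-TZVP gives this step a reaction energy of +6.5 kcal/mol. Whether the step is uphill or downhill therefore depends on the level.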